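Let us start with what the drawing shows us. The reactant `C1CCC([C:1]2=[CH:3][CH:6]=[CH:5]C[CH2:7]2)C1` is a six-membered ring with two conjugated double bonds, and a cyclopentyl group hangs on C1. C1 is double-bonded to C3, C6 is double-bonded to C5, and C7, next to C1, is a saturated carbon that carries H7. In the product `C1CCC([C:1]2=[CH:7]C[CH2:5][CH:6]=[CH:3]2)C1` that hydrogen sits on C5. Going through the changes on the board: H7-C7 breaks and H7-C5 forms. C7-C1 rises to a double bond, and C3-C6 rises to a double bond. C1-C3 drops to a single bond, and C6-C5 drops to a single bond. The cyclopentyl group stays on C1 throughout.

What would one say from the structures alone? The forecaster reasoned that the same kinds of bonds stand on both sides. It reasoned that the alkyl group would support the diene almost equally well before and after the shift. The forecaster thought that a substituent on a terminal diene carbon should delocalise marginally better than one on an internal carbon, so the product was expected to lie very slightly above the reactant. For the barrier, the forecaster argued that H7 would have to bridge two ring carbons kept well apart, so the climb should be a costly one. The cyclopentyl group was expected to matter only marginally, since the forecaster judged that it sits on neither the giving nor the receiving carbon.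

Now we need energies, and a convention for them: barriers are counted from the reactant at its lowest located minimum; unless something else is named they are given in electronic energy, in the gas phase, at ωB97M-V/def2-TZVP//B3LYP-D3(BJ)/def2-SVP. For the saddle point the calculation gives a barrier in electronic energy above the reactant at its lowest located minimum at ωB97M-V/def2-TZVP//B3LYP-D3(BJ)/def2-SVP in the gas phase that comes to 45.7 kcal/mol. On that climb, the blind forecast of 38.5 kcal/mol for the barrier in electronic energy above the reactant at its lowest located minimum at ωB97M-V/def2-TZVP//B3LYP-D3(BJ)/def2-SVP in the gas phase came out 7.2 kcal/mol too low. Between the two ends of the step we find a reaction energy of 0.6 kcal/mol in electronic energy between the separate, relaxed molecules of the two sides at ωB97M-V/def2-TZVP//B3LYP-D3(BJ)/def2-SVP in the gas phase. The blind forecast of 0.8 kcal/mol for the reaction energy in electronic energy between the separate, relaxed molecules of the two sides at ωB97M-V/def2-TZVP//B3LYP-D3(BJ)/def2-SVP in the gas phase came out 0.2 kcal/mol too high, which counts as a hit.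

That one saddle point can be quoted in several kinds of energy, so we walk along them. To begin with the vibrations at rest, going from electronic energy to electronic energy with zero-point energy at B3LYP-D3(BJ)/def2-SVP in the gas phase lowers the barrier, counted from the reactant at its lowest located minimum, by 3.5 kcal/mol. Next comes a barrier in enthalpy above the reactant at its lowest located minimum at ωB97M-V/def2-TZVP//B3LYP-D3(BJ)/def2-SVP in the gas phase that comes to 42.0 kcal/mol. With the entropy term included we have a barrier in free energy (harmonic, 1 atm) above the reactant at its lowest located minimum at ωB97M-V/def2-TZVP//B3LYP-D3(BJ)/def2-SVP in the gas phase that comes to 41.7 kcal/mol. The treatment of low modes after Grimme places each vibration's entropy between that of a harmonic oscillator and that of a free rotor, closer to the rotor the softer the vibration is, while zero-point energy and enthalpy stay harmonic. With it we write down a barrier in free energy (low modes after Grimme, 1 atm) above the reactant at its lowest located minimum at ωB97M-V/def2-TZVP//B3LYP-D3(BJ)/def2-SVP in the gas phase that comes to 42.1 kcal/mol. In the other standard state the board shows a barrier in free energy (low modes after Grimme, 1 M) above the reactant at its lowest located minimum at ωB97M-V/def2-TZVP//B3LYP-D3(BJ)/def2-SVP in the gas phase that comes to 42.1 kcal/mol.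

What remains is the starting point of the count. From the other zero, the path has a barrier in electronic energy above the minimum at the reactant end of the path at ωB97M-V/def2-TZVP//B3LYP-D3(BJ)/def2-SVP in the gas phase that comes to 45.2 kcal/mol.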